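What has to change for `[CH2:5]=[CH:3][O:6][C@H:1]([CH:8]=[CH2:4])C1CCC1` to become `[O:6]=[CH:3][CH2:5][CH2:4]/[CH:8]=[CH:1]/C1CCC1`? One bond forms, C5-C4, between the two methylene ends. One bond breaks, O6-C1, the link from the oxygen to the carbon that bears the cyclobutyl ring. The drawn structures show the remainder. C3-O6 rises to a double bond and gives the aldehyde group. C1-C8 rises to a double bond and gives the new alkene next to the cyclobutyl ring. C5-C3 drops to a single bond, and C8-C4 drops to a single bond. The four-membered carbocycle takes no part in any of this. At the saddle point the reacting atoms form a ring of six atoms, and its shape is a chair.

A sceptic asks at once what a barrier for this step is counted from, and with which method. The convention comes before any number: the level is B3LYP-D3(BJ)/def2-SVP in the gas phase and the energies are given in electronic energy, unless something else is named; a barrier is counted from the reactant at its lowest located minimum. The saddle point and the minima on both sides were optimised at that level; every other level is a single point on those structures.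

How high is the climb, then, and what does each of the other levels say of it? For the three levels side by side, keeping the structures of the saddle point and of the minima on both sides as B3LYP-D3(BJ)/def2-SVP gave them, the barrier in electronic energy above the reactant at its lowest located minimum in the gas phase is 25.6 kcal/mol at B3LYP-D3(BJ)/def2-SVP, 25.2 kcal/mol at B3LYP/6-31G(d) and 26.7 kcal/mol at B3LYP/def2-SVP.

What lies on the far side of the saddle point? With the geometry's own level the calculation arrives at a -16.2 kcal/mol reaction energy in electronic energy between the separate, relaxed molecules of the two sides at B3LYP-D3(BJ)/def2-SVP in the gas phase. The second level yields a -19.1 kcal/mol reaction energy in electronic energy between the separate, relaxed molecules of the two sides at B3LYP/6-31G(d)//B3LYP-D3(BJ)/def2-SVP in the gas phase. The third yields a -17.8 kcal/mol reaction energy in electronic energy between the separate, relaxed molecules of the two sides at B3LYP/def2-SVP//B3LYP-D3(BJ)/def2-SVP in the gas phase.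

How large is the shift against the geometry's own level? Here, in electronic energy in the gas phase, the change from B3LYP-D3(BJ)/def2-SVP to B3LYP/6-31G(d)//B3LYP-D3(BJ)/def2-SVP moves the barrier, counted from the reactant at its lowest located minimum, by 0.4 kcal/mol, which counts as about the same. And what is the part of the dispersion term alone? The answer of the calculation is that at B3LYP-D3(BJ)/def2-SVP, in electronic energy, the D3(BJ) dispersion term lowers the barrier, counted from the reactant at its lowest located minimum, by 1.2 kcal/mol.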